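What has to be known about this step? The reaction as drawn is `c1ccccc1Nc1c(c[n:1]c2c(cnn21)C)C(N)=O.[CH3:3][Cl:2]>>Cc1cnn2c1[n+:1](cc(C(N)=O)c2Nc1ccccc1)[CH3:3].[Cl-:2]`. The forecaster thought of two neutral partners turning into an ion pair. What happens here is a halide displacement at carbon by a pyridine-type ring nitrogen. As drawn, N1-C3 forms and C3-Cl2 breaks, and the products are a ring cation and chloride.

What could a reader of the structures say about the height of the barrier? The forecaster pictured N1 attacking C3 with its lone pair and expelling chloride. To the forecaster, only the attraction between the departing chloride and the cation would steady the growing charge. It reasoned that the basicity of this nitrogen should be the base of the estimate. What would move that estimate? The forecaster reasoned that the anilino group should push electron density through the ring toward N1, and that the bridgehead nitrogen should donate as well. The large ring framework was thought to absorb positive charge. The forecaster judged that the carboxamide group would withdraw density to a lesser degree. The methyl on the pyrazole ring should add a small resistance near N1. The forecaster concluded on one figure for the free energy barrier.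

And the lengths? The forecaster expected a late transition state. It reasoned that C3-Cl2 should be stretched beyond its normal length, and it thought that N1-C3 should be fairly short.

The origin of both energies and geometries is OrbMol v2, which is a neural network potential. Note that barriers start from the partners' complex, as gas-phase free energy (298 K and 1 atm, Grimme's treatment of low modes), where nothing else is named.

How high does the barrier lie? Computed, the step has a barrier of 37.3 kcal/mol. The blind forecast of 28.0 kcal/mol for the barrier lies 9.3 kcal/mol under the calculated value. The path started from one initial conformer.

What has to be known about the bond that breaks? The computation gives C3-Cl2 of length 1.79 Å at the reactant end and C3-Cl2 measuring 2.36 Å at the saddle point. The guess of 2.33 Å for C3-Cl2 is 0.03 Å shorter than the calculated value.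

How are the atoms arranged around C3 in that picture? The optimised structure shows N1-C3-Cl2 at 180° at the saddle point.

How much of each bond is present there? Here GFN2-xTB supplied the Wiberg bond orders and the charges. The saddle point carries C3-Cl2 with a bond order of 0.47 in the transition structure and N1-C3 with a bond order of 0.44.

That leaves the bond that forms. The computed geometries give N1-C3 of length 1.46 Å in the path's last minimum and N1-C3 measuring 1.89 Å at the saddle point. The forecast of 1.93 Å for N1-C3 is 0.04 Å longer than the calculated value. The potential aims to copy ωB97M-V in def2-TZVPD.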